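`Brc1ccc([C:9]2=[CH:8][CH2:3][S:2][CH:6]=[CH:5]2)cc1>>Brc1ccc(/[C:9]([CH:8]=[CH2:3])=[CH:5]/[CH:6]=[S:2])cc1`

`[CH:9]1=[CH:8][CH2:3][S:2][CH:6]=[CH:5]1>>[CH:9](/[CH:8]=[CH2:3])=[CH:5]/[CH:6]=[S:2]`

Read from left to right, both reactions drawn here are of one class: each is a six-electron ring opening of a 2H-thiopyran, in which the bond from sulfur to the saturated ring carbon breaks, to an open-chain thiocarbonyl compound with a cis middle double bond.

The 4-bromophenyl member and the hydrogen member share the same ring and the same bond changes. Each starting material is a six-membered ring of one sulfur atom and five carbon atoms, with two carbon-carbon double bonds. Going round the ring from sulfur, the atoms run S2, C3, C8, C9, C5, C6 and back to S2; C3 is the saturated carbon, and the double bonds are C8-C9 and C5-C6. In both members S2-C3 breaks, and no new bond forms between atoms that were apart. C3-C8 rises to a double bond, C9-C5 rises to a double bond, and S2-C6 rises to a double bond. C8-C9 drops to a single bond, and C5-C6 drops to a single bond. The one group that changes is the group on C9: a 4-bromophenyl group in the first member, a hydrogen atom in the second. C9 is joined to C8, and C8 is joined to C3, so this group sits on a ring atom one atom removed from the end of the breaking bond. C9 keeps its three neighbours. Each product is an open chain, with a methylene end at C3 and a thiocarbonyl end at C6 and S2, and the group still on C9.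

No lower barrier is named where the two lie within 1.0 kcal/mol; all barriers here come from one level, B3LYP-D3(BJ)/def2-SVP, in the gas phase; a barrier means, for both members, the height above the reactant at its lowest located minimum; the geometries come from B3LYP-D3(BJ)/def2-SVP for both kinds of energy, the harmonic frequencies from the same level; 298.15 K and 1 atm, ideal gas, are the conditions of the free energies.

In electronic energy the calculation gives 22.7 kcal/mol for the 4-bromophenyl member and 24.1 kcal/mol for the hydrogen member; between the two lies a gap of 1.4 kcal/mol, the 4-bromophenyl member being the lower.

The 4-bromophenyl member's barrier stands at 21.4 kcal/mol and the hydrogen member's at 22.7 kcal/mol in free energy: the two lie 1.3 kcal/mol apart, and the 4-bromophenyl member has the lower barrier.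

The barriers move by -1.3 kcal/mol for the 4-bromophenyl member and by -1.4 kcal/mol for the hydrogen member between electronic energy and free energy; with its sign, as the hydrogen member's barrier less the 4-bromophenyl member's, the gap reads +1.4 kcal/mol and then +1.3 kcal/mol: a move of 0.1 kcal/mol.

Over 263 counted pairs, made of 242 reactions of this class, a gap moves by 0.2 kcal/mol in the median where a barrier moves by 1.6 kcal/mol (sizes alone), and by 0.7 kcal/mol or less in eight pairs of ten; where the gap is called in electronic energy, in 160 pairs, the order holds in free energy in 150, turns in none and is too close to call in 10; this pair is among those counted.

With a further pair of the class in view, the gap in free energy is estimated as the gap in electronic energy, plus or minus 0.7 kcal/mol in eight cases of ten; the barriers themselves move at least twice as far: 1.6 kcal/mol in the median against 0.2 kcal/mol; none of these numbers says how accurate the harmonic treatment is.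

This pair's own move of the gap, 0.1 kcal/mol, lies within the 0.7 kcal/mol of eight in ten; the order of the two holds, with the 4-bromophenyl member the lower in electronic energy as in free energy.

How often such an estimate holds was counted on some computed cases of the class; for further cases it may hold less often.

Outside that comparison, on the same geometries, the more reliable ωB97M-V/def2-TZVP gives electronic barriers of 30.8 kcal/mol for the 4-bromophenyl member and 31.9 kcal/mol for the hydrogen member.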